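What do the drawn structures show before any energy is asked for? The diene `[CH2:4]=[CH:8]/[CH:9]=[CH:1]/F` carries a fluorine on C1, while its other end, C4, is a plain methylene end. In the dienophile `O=C1CC[CH:2]=[C:7]1Br`, C7 bears a bromine and sits next to the ring carbonyl group, and C2 bears only a hydrogen. C4-C2 forms and C1-C7 forms, while C8-C9 rises to a double bond and C4-C8, C9-C1 and C2-C7 drop to single bonds. The reacting atoms form a ring of six atoms at the endo saddle point, and the product is `O=C1CC[C@@H]2CC=C[C@H](F)[C@]12Br`.

How high would one place the barrier from the structures alone? The forecaster reasoned that the carbonyl group and the bromine should make the dienophile a fairly good partner. It reasoned that the fluorine would neither help nor hurt the diene much. The forecaster expected the closeness of fluorine and bromine to push the barrier somewhat up. For the reaction energy, the forecaster expected a clear release from trading two pi bonds for two sigma bonds, and it thought that the fused ring and the lost conjugation would trim that release.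

A barrier means nothing until its convention is fixed: barriers are counted from the separated molecules; unless something else is named they are given in electronic energy, in the gas phase, at ωB97M-V/def2-TZVP//B3LYP-D3(BJ)/def2-SVP. In that convention the saddle point stands at a barrier of 19.4 kcal/mol in electronic energy above the separated molecules at ωB97M-V/def2-TZVP//B3LYP-D3(BJ)/def2-SVP in the gas phase. On the height, the blind forecast of 23.0 kcal/mol for the barrier in electronic energy above the separated molecules at ωB97M-V/def2-TZVP//B3LYP-D3(BJ)/def2-SVP in the gas phase came out 3.6 kcal/mol too high. The product side is reached with a reaction energy in electronic energy between the separate, relaxed molecules of the two sides at ωB97M-V/def2-TZVP//B3LYP-D3(BJ)/def2-SVP in the gas phase that comes to -43.0 kcal/mol. The blind forecast of -34.0 kcal/mol for the reaction energy in electronic energy between the separate, relaxed molecules of the two sides at ωB97M-V/def2-TZVP//B3LYP-D3(BJ)/def2-SVP in the gas phase came out 9.0 kcal/mol too high.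

Which kind of energy is meant? With the vibrations' lowest level counted in, the calculation has a barrier of 21.4 kcal/mol in electronic energy with zero-point energy above the separated molecules at ωB97M-V/def2-TZVP//B3LYP-D3(BJ)/def2-SVP in the gas phase. The thermal step leads to a barrier of 20.6 kcal/mol in enthalpy above the separated molecules at ωB97M-V/def2-TZVP//B3LYP-D3(BJ)/def2-SVP in the gas phase. What does the free energy do? Here going from electronic energy to free energy (harmonic, 1 atm) at B3LYP-D3(BJ)/def2-SVP in the gas phase raises the barrier, counted from the separated molecules, by 15.7 kcal/mol, and the result is a barrier of 35.1 kcal/mol in free energy (harmonic, 1 atm) above the separated molecules at ωB97M-V/def2-TZVP//B3LYP-D3(BJ)/def2-SVP in the gas phase. How are the soft vibrations handled? After Grimme, each vibration's entropy lies between that of a harmonic oscillator and that of a free rotor, the closer to the rotor the softer the vibration, while zero-point energy and enthalpy stay harmonic. With this treatment the computed value is a barrier of 35.6 kcal/mol in free energy (low modes after Grimme, 1 atm) above the separated molecules at ωB97M-V/def2-TZVP//B3LYP-D3(BJ)/def2-SVP in the gas phase. Changing the standard state as well leaves a barrier of 33.7 kcal/mol in free energy (low modes after Grimme, 1 M) above the separated molecules at ωB97M-V/def2-TZVP//B3LYP-D3(BJ)/def2-SVP in the gas phase.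

From where is the count taken? The two partners can also be taken as a complex, and from there the same saddle point shows a barrier of 22.5 kcal/mol in electronic energy above the complex of the two partners at ωB97M-V/def2-TZVP//B3LYP-D3(BJ)/def2-SVP in the gas phase. In free energy that zero yields a barrier of 25.4 kcal/mol in free energy (low modes after Grimme, 1 M) above the complex of the two partners at ωB97M-V/def2-TZVP//B3LYP-D3(BJ)/def2-SVP in the gas phase. At the level of the geometry, counted from the complex of the two partners the barrier in electronic energy at B3LYP-D3(BJ)/def2-SVP in the gas phase is 5.3 kcal/mol higher than counted from the separated molecules. Keep basis-set superposition in mind: with a double-zeta basis, partners that sit close use each other's basis functions, so the complex and the saddle point both come out a few kcal/mol too low relative to the separated molecules.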